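`F/[CH:9]=[CH:6]/[CH:8]=[CH2:3].O=C[C:2](F)=[CH2:7]`

What does changing the group on C9 of the diene, from methyl to fluoro, do to this ring closure?

Let us begin with the drawing, taking the fluoro member first: `F/[CH:9]=[CH:6]/[CH:8]=[CH2:3].O=C[C:2](F)=[CH2:7]>>O=C[C@@:2]1(F)[C@@H:9](F)[CH:6]=[CH:8][CH2:3][CH2:7]1`. The diene runs from C9 through C6 and C8 to C3, and C9 carries the fluorine. In the methyl member the diene is `C/[CH:9]=[CH:6]/[CH:8]=[CH2:3]`, with a methyl group on C9 and no other change. The dienophile `O=C[C:2](F)=[CH2:7]` carries a fluorine and a formyl group on C2, while C7 is a bare methylene end. C3-C7 and C9-C2 form, and the product has a ring of six carbons. The varied group sits directly on an atom that gains a bond. The other end of that bond is C2, the carbon with the fluorine and the formyl group.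

From the structures one would expect the group on C9 to matter through the diene's filled frontier orbital. The forecaster reasoned that a methyl group would raise that orbital and make C3 the more nucleophilic end. It expected a fluorine on C9 to lower the orbital. The forecaster argued that forming C9-C2 in the fluoro member would bring two carbon-fluorine bonds near each other, and that this repulsion should cost energy. It judged that a methyl group close to C2 would carry a price, but expected that price to be outweighed. The forecaster concluded that the methyl member would have the lower barrier, and that the gap would be moderate.

Here the level is ωB97M-V/def2-TZVP//B3LYP-D3(BJ)/def2-SVP in the gas phase, energies are told in electronic energy and a barrier is measured from the separated molecules, save where something else is named. On the direction, the blind forecast that the methyl member would have the lower barrier holds: the barrier in electronic energy above the separated molecules at ωB97M-V/def2-TZVP//B3LYP-D3(BJ)/def2-SVP in the gas phase for the methyl member, 16.5 kcal/mol, is lower than that for the fluoro member, 17.6 kcal/mol. The blind forecast of 2.0 kcal/mol for the gap by which the methyl member would lie below the other, both barriers taken in electronic energy above the separated molecules at ωB97M-V/def2-TZVP//B3LYP-D3(BJ)/def2-SVP in the gas phase, came out 0.9 kcal/mol too large, which counts as a hit. In the calculation, the barrier in electronic energy above the separated molecules at ωB97M-V/def2-TZVP//B3LYP-D3(BJ)/def2-SVP in the gas phase of the fluoro member lies 1.1 kcal/mol above that of the methyl member.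

Now look at each member's transition state. Each is endo, with the formyl group s-cis to the dienophile's double bond and six reacting atoms in the ring. The bonds to ask about are C9-C2, where the change sits, and then C3-C7. The bond orders are of Wiberg's kind, in the IAO basis, at B3LYP-D3(BJ)/def2-SVP. At the transition state of the fluoro member, C3-C7 is further along than C9-C2, and C3-C7 is further along than C9-C2 at the transition state of the methyl member. The transition state is early in both members. The two members are about the same in the mean share of their change in bond order that the two forming bonds have made, the share of its change in bond order that C3-C7 has made, the share of its change in bond order that C9-C2 has made and the synchronicity, all at the transition state.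

At the end of the step, the reaction energy in electronic energy between the separate, relaxed molecules of the two sides at ωB97M-V/def2-TZVP//B3LYP-D3(BJ)/def2-SVP in the gas phase for the fluoro member, -47.5 kcal/mol, is lower than that for the methyl member, -46.2 kcal/mol.

Finally, the barrier in electronic energy above the separated molecules at B3LYP-D3(BJ)/def2-SVP in the gas phase for the methyl member, 8.5 kcal/mol, and that for the fluoro member, 9.3 kcal/mol, are about the same.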